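A: Here is the drawing: `c1[c:10](C(F)([F:2])F)[c:9](-[c:4]2[nH:8]c(c[c:6]2C(N)=[O:3])-c2ccnc(n2)N)[cH:7]c(Cl)c1`.

B: Walk me along it from the amino end.

A: Begin at the amino group, on the carbon between the ring nitrogens of the pyrimidine. That ring is bonded to a pyrrole, at the pyrrole carbon beside N8. N8 bears H8 and is bonded to C4, and C4 is also bonded to C6, which carries the carboxamide with its oxygen O3.

B: And beyond C4?

A: C4 is bonded to C9 of a benzene ring, and that ring bears a chlorine and a trifluoromethyl group.

B: That makes C4-C9 the moving part.

A: No bond forms or breaks: this is a turn around the bond between two aromatic rings, by way of the flat form.

B: Of the four atoms beside the axis, C6 bears an acyl carbon, N8 bears a hydrogen, C10 bears a trifluoromethyl group and C7 bears a hydrogen.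

A: In the flat form C6 lines up with C7, and N8 with C10.

B: Where do the numbers come from?

A: Geometries and energies come from OrbMol v2, which is a neural network potential.

B: The forecaster judged the chlorine too remote to matter and pictured strongly twisted rings at the start, with the trifluoromethyl group unable to lie near the pyrrole plane and the amide crowding the neighbouring ring. Some conjugation and the wide exterior angles of the pyrrole, the forecaster reasoned, resisted a fully perpendicular geometry. The forecaster took this passage as the easier one, for it paired the large trifluoromethyl group with the small N8-H8 unit and the amide with H7. At the barrier the forecaster saw F2 pressing on H8, a contact partly favourable electrostatically and eased by rotation of the trifluoromethyl group and by the splayed pyrrole. On the other side the forecaster had the amide turning out of the pyrrole plane to avoid H7, giving up some conjugation while the angles at C4 and C9 opened, with a weak contact between H7 and O3 perhaps softening the cost. Adding these costs, the forecaster committed to a moderate barrier.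

A: What did the calculation find for the twist?

B: The twist of one ring against the other goes from about 60° at the start to 2° at the saddle and to about 55° at the end. On the twist at the start the forecaster offered 62°, which is about 2° too wide.

A: What happens at the contacts?

B: Where C6 passes C7, O3···H7 closes to 2.06 Å in the transition structure. At the transition state, where N8 meets C10, H8···F2 is down to 2.07 Å.

A: And the axis and its angles?

B: At the transition state C4-C9 stands at 1.49 Å; it is 1.48 Å at the start and 1.48 Å at the end. At the start the angle C6-C4-C9 is 131°, at the transition state 131°, at the end 130°. The torsion C6-C4-C9-C10 is 176° in the transition state.

A: How tall is the barrier?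

B: The zero is the first minimum, with gas-phase electronic energy, if nothing else is said. The calculation finds a barrier of 7.7 kcal/mol in electronic energy. One initial conformer stands behind the barrier.

A: How did the forecast fare?

B: The guess of 12.0 kcal/mol for the barrier in electronic energy proved 4.3 kcal/mol too high.

A: What stands behind those energies?

B: The potential aims to copy ωB97M-V in def2-TZVPD.

A: And with free energy counted?

B: The same passage costs a barrier of 8.7 kcal/mol in free energy at 298 K, low modes after Grimme.

A: How do the two ends compare?

B: The end lies at 0.2 kcal/mol in electronic energy against the start, which counts as level. The free energy of the step at 298 K comes to 0.0 kcal/mol.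

A: What of the other passage?

B: The passage with C6 facing C10 was not computed.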